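`[H]/N=[CH:8]\[C:4](C)=[O+:3]/[CH2-:5]`

Two bonds carry this rearrangement as drawn. C5-H8 forms and C8-H8 breaks. The reactant is `[H]/N=[CH:8]\[C:4](C)=[O+:3]/[CH2-:5]` and the product is `C[C:4]([O:3][CH3:5])=[C:8]=N`. In the reactant, H8 sits on C8, the carbon of the imine group, and C8 is bonded to C4. C4 bears a methyl group and is drawn with a double bond to O3, which carries a formal positive charge. O3 is in turn bonded to C5, a methylene end drawn with a formal negative charge. The hydrogen thus passes between the two ends of the chain C8, C4, O3, C5. In the product, C5 has become the carbon of a methoxy group on O3, C4-O3 has dropped to a single bond, both formal charges are gone, and C8 stands between two drawn double bonds, one to C4 and one to nitrogen.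

The drawn structures leave several matters open. Where along the path does the transition state lie? How far has each of the two bonds to H8 changed there? Does the transfer run through one stage or through several? How high is the barrier?

Two conventions are needed to take these up. On the bonding side, bond orders are Wiberg bond orders in the IAO basis. On the energy side, unless something else is named, an energy here is an electronic energy at B3LYP-D3(BJ)/def2-SVP in the gas phase, and a barrier is counted from the minimum at the reactant end of the path.

The place to begin is the reactant end, where the thing to look at is the distance of H8 from C5 and the state of its bond to C8. In the calculation, at 4% of the stretch of the path in which the bonds change the electronic energy at B3LYP-D3(BJ)/def2-SVP in the gas phase is 5.7 kcal/mol above the minimum at the reactant end of the path, with C5-H8 at 2.26 Å (bond order 0.05), C8-H8 at 1.12 Å (0.87).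

The next matter is the location of the saddle point. On the computed path, the transition state comes at 61% of the stretch of the path in which the bonds change. The geometry there deserves a look at the same two distances: at 61% of the stretch of the path in which the bonds change the electronic energy at B3LYP-D3(BJ)/def2-SVP in the gas phase is 13.9 kcal/mol above the minimum at the reactant end of the path, with C5-H8 at 1.60 Å (bond order 0.34), C8-H8 at 1.27 Å (0.58). As to the relative progress of the two bonds, at the transition state, C8-H8 and C5-H8 are about equally far along. Their individual midpoints can also be given: C8-H8 is half changed at 66% of the stretch of the path in which the bonds change, and C5-H8 is half changed at 67% of that stretch. By a further criterion, judged by how far the bond changes have come, the transition state is early. Regarding the shape of the profile, the path runs in one stage.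

The height of the saddle point is the quantity a reader wants from such a case. The path's own level yields a barrier in electronic energy above the minimum at the reactant end of the path at B3LYP-D3(BJ)/def2-SVP in the gas phase that comes to 13.9 kcal/mol. A single-point evaluation on the same geometries yields a barrier in electronic energy above the minimum at the reactant end of the path at ωB97M-V/def2-TZVP//B3LYP-D3(BJ)/def2-SVP in the gas phase that comes to 9.4 kcal/mol. What the two values show is limited to the numbers themselves; nothing is established here about the origin of their difference.

What remains is the product end, where the question is how H8 stands to C5 and to C8 once the transfer is done, and where the energy has arrived. The optimised path shows that at 99% of the stretch of the path in which the bonds change the electronic energy at B3LYP-D3(BJ)/def2-SVP in the gas phase is 13.5 kcal/mol below the minimum at the reactant end of the path, with C5-H8 at 1.12 Å (bond order 0.90), C8-H8 at 1.95 Å (0.05).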